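`CC[C:1]([CH:6]=[CH2:5])=[CH2:3].O=[N+]([O-])[CH:9]=[CH2:8]`

Same in both reactions: the diene `[CH2:5]=[CH:6][C:1](=[CH2:3])CC`, with its ethyl group on C1, and the set of bonds that change. Two bonds form, C5-C8 and C3-C9, and they close a six-membered ring through C1, C6, C5, C8, C9 and C3. C6-C1 rises to a double bond, and C5-C6, C1-C3 and C8-C9 each drop to a single bond.

What differs is one group on the alkene partner: nitro in `[CH2:8]=[CH:9][N+](=O)[O-]`, methoxycarbonyl in `[CH2:8]=[CH:9]C(=O)OC`. It stands on C9, a reacting atom that gains a bond in this step, namely C3-C9. C8, next to it, carries no group and gains C5-C8.

Open questions. How high is the barrier with each group? How far has C3-C9 come at the transition state, with the group on its own carbon? And what about C5-C8, one atom along?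

Barrier first. Unless something else is named, an energy here is an electronic energy at ωB97M-V/def2-TZVP on geometries from B3LYP-D3(BJ)/def2-SVP in the gas phase, and a barrier is counted from the separated molecules. In the calculation, from the methoxycarbonyl member to the nitro member the barrier in electronic energy above the separated molecules at ωB97M-V/def2-TZVP//B3LYP-D3(BJ)/def2-SVP in the gas phase goes down by 2.1 kcal/mol, from 16.4 kcal/mol to 14.3 kcal/mol.

Now the transition states, bond by bond. By bond order is meant the Wiberg bond order in the IAO basis, at B3LYP-D3(BJ)/def2-SVP. The group stands on C9. The bond to look at is C3-C9, and beside it the progress of C5-C8. Set side by side, the two members are about the same in the C3-C9 distance, the share of its change in bond order that C5-C8 has made and the share of its change in bond order that C3-C9 has made, all at the transition state.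

What remains is how the two new bonds compare inside each member. C5-C8 at the transition state of the nitro member, 2.14 Å, is shorter than C3-C9, 2.43 Å, and at the transition state of the nitro member, C5-C8 is further along than C3-C9. Now the methoxycarbonyl member. C3-C9 at the transition state of the methoxycarbonyl member, 2.42 Å, is longer than C5-C8, 2.11 Å, and C5-C8 is further along than C3-C9 at the transition state of the methoxycarbonyl member.

Where on the path do these structures sit? The transition state is early in both members.

Where does the step end once the ring is closed? As computed, the reaction energy in electronic energy between the separate, relaxed molecules of the two sides at ωB97M-V/def2-TZVP//B3LYP-D3(BJ)/def2-SVP in the gas phase for the methoxycarbonyl member, -47.2 kcal/mol, is higher than that for the nitro member, -51.5 kcal/mol.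

Last look at the two barriers: the barrier in electronic energy above the separated molecules at B3LYP-D3(BJ)/def2-SVP in the gas phase for the nitro member, 6.6 kcal/mol, is lower than that for the methoxycarbonyl member, 9.0 kcal/mol.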